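`COC(=O)[C:3](C#N)=[N+:9]=[N-:4].[CH2:7]=[S:1]`

Start with what hangs on the carbon. C3 carries a methyl ester group and a cyano group, and it is the carbon end of the diazo unit, with N9 and then N4 running out from it. In the other molecule C7 carries two hydrogens and S1 carries no group at all. The reaction as drawn is `COC(=O)[C:3](C#N)=[N+:9]=[N-:4].[CH2:7]=[S:1]>>COC(=O)[C@:3]1(C#N)[N:9]=[N:4][CH2:7][S:1]1`.

As drawn, from left to right, this step is a 1,3-dipolar cycloaddition of a diazo compound to a thiocarbonyl group. Partner A is `COC(=O)[C:3](C#N)=[N+:9]=[N-:4]`, which bears C3, N4 and N9, and partner B is `[CH2:7]=[S:1]`, which bears S1 and C7.

Read the two sides against each other. Two bonds form, C3-S1 and N4-C7, so a ring of five atoms closes: C3, N9, N4, C7 and S1. C3-N9 drops to a single bond, and so does S1-C7. The ester and cyano groups stay on C3 throughout. For anyone planning this reaction, the open questions are plain. How far apart do the reacting ends stand at the transition state, which partner pays to get into shape, how high is the climb, and where does the step finish?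

Take the distances to begin with. The optimised saddle point shows 2.47 Å for C3-S1 and 2.09 Å for N4-C7 at the transition state. At the other end of the path stand a C3-S1 distance of 1.85 Å at the product end of the path and an N4-C7 distance of 1.46 Å.

The charges are IAO charges and the bond orders are of Wiberg's kind, in the IAO basis, at B3LYP-D3(BJ)/def2-SVP. With that yardstick in hand, how far has each new bond come? The bond order of N4-C7 at the transition state, 0.40, is larger than that of C3-S1, 0.31. C3-S1 stands at 33% of its change in bond order at the transition state, and N4-C7 stands at 39% of its change in bond order. On average the two forming bonds stand at 36% of their change in bond order. And the bonds already present in the two molecules? The saddle point has C3-N9 with a bond order of 1.22, S1-C7 with a bond order of 1.55 and N9-N4 with a bond order of 2.29.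

Do the carbons at the two reacting ends change their charge on the way up? Partner A shows C3 with a charge of -0.14 e at the reactant end of the path and C3 with a charge of -0.05 e at the transition state. Partner B shows C7 with a charge of -0.32 e at the reactant end of the path and C7 with a charge of -0.37 e at the transition state.

Where between reactant and product does this point lie? This is an early transition state, and the path runs in one stage.

Now the cost. The level is ωB97M-V/def2-TZVP//B3LYP-D3(BJ)/def2-SVP in the gas phase, the energies are given in free energy (harmonic, 1 M) and a barrier is counted from the separated molecules, unless something else is named. What does it take to bend each partner into shape? The electronic distortion energy of partner B at B3LYP-D3(BJ)/def2-SVP in the gas phase, 4.2 kcal/mol, is smaller than that of partner A, 18.4 kcal/mol. Once the two bent partners meet, they pay some of that back: the 18.4 kcal/mol of electronic energy to distort partner A, the 4.2 kcal/mol of electronic energy to distort partner B and the electronic interaction energy of -17.9 kcal/mol between them add up to the barrier of 4.7 kcal/mol in electronic energy above the separated molecules at B3LYP-D3(BJ)/def2-SVP in the gas phase.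

For the climb itself, the calculation arrives at a barrier that comes to 20.7 kcal/mol in free energy (harmonic, 1 M) above the separated molecules at ωB97M-V/def2-TZVP//B3LYP-D3(BJ)/def2-SVP in the gas phase. The step finishes with a reaction energy of -13.6 kcal/mol in free energy (harmonic, 1 M) between the separate, relaxed molecules of the two sides at ωB97M-V/def2-TZVP//B3LYP-D3(BJ)/def2-SVP in the gas phase.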